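Question: for the step `[CH:2]#[N+:1][NH-:7].CC[N:9]=[C:4](C)C>>CC[N:9]1[CH:2]=[N:1][NH:7][C:4]1(C)C`, what is the barrier, and what value does it take in each kind of energy and from each starting point?

Answer: two bonds have to be made, C2-N9 and N7-C4, and none is drawn as broken. In the drawing, the triple bond C2-N1 becomes a double bond and N9-C4 drops to a single bond. C2, the carbon end of `[CH:2]#[N+:1][NH-:7]`, joins N9 of `CC[N:9]=[C:4](C)C`, N7 joins C4, and the product `CCN1C=NNC1(C)C` is a ring of five atoms.

The step drawn here, read from left to right, is a 1,3-dipolar cycloaddition of a nitrile imine to an imine.

Two things stay open. How high does the saddle point stand over the starting molecules, and how much of that height depends on the way it is counted?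

The level is ωB97M-V/def2-TZVP//B3LYP-D3(BJ)/def2-SVP in the gas phase and the energies are given in electronic energy, unless something else is named; a barrier is counted from the separated molecules. For the saddle point of this step the calculation gives a barrier in electronic energy above the separated molecules at ωB97M-V/def2-TZVP//B3LYP-D3(BJ)/def2-SVP in the gas phase that comes to 3.3 kcal/mol.

Now the kinds of energy, one at a time, with the separated molecules kept as the zero. Zero-point energy enters next, giving a barrier in electronic energy with zero-point energy above the separated molecules at ωB97M-V/def2-TZVP//B3LYP-D3(BJ)/def2-SVP in the gas phase that comes to 5.2 kcal/mol. The enthalpy of activation is the enthalpy of the saddle point minus that of the starting point, the energy difference with the vibrational, rotational and translational heat terms and the pressure-volume work included. As an enthalpy, the step has a barrier in enthalpy above the separated molecules at ωB97M-V/def2-TZVP//B3LYP-D3(BJ)/def2-SVP in the gas phase that comes to 4.5 kcal/mol. Free energy brings a barrier in free energy (harmonic, 1 atm) above the separated molecules at ωB97M-V/def2-TZVP//B3LYP-D3(BJ)/def2-SVP in the gas phase that comes to 17.0 kcal/mol. A separate treatment of the low modes brings a barrier in free energy (low modes after Grimme, 1 atm) above the separated molecules at ωB97M-V/def2-TZVP//B3LYP-D3(BJ)/def2-SVP in the gas phase that comes to 17.2 kcal/mol. Changing the standard state leaves two further values. The harmonic treatment then gives a barrier in free energy (harmonic, 1 M) above the separated molecules at ωB97M-V/def2-TZVP//B3LYP-D3(BJ)/def2-SVP in the gas phase that comes to 15.1 kcal/mol. The treatment of the low modes then gives a barrier in free energy (low modes after Grimme, 1 M) above the separated molecules at ωB97M-V/def2-TZVP//B3LYP-D3(BJ)/def2-SVP in the gas phase that comes to 15.3 kcal/mol.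

From where is the barrier counted? So far the zero has been the separated molecules. The reactant end of the path is a minimum of its own, the complex of the two partners. From that complex the calculation places a barrier in electronic energy above the complex of the two partners at ωB97M-V/def2-TZVP//B3LYP-D3(BJ)/def2-SVP in the gas phase that comes to 8.8 kcal/mol. In free energy the same zero carries a barrier in free energy (low modes after Grimme, 1 M) above the complex of the two partners at ωB97M-V/def2-TZVP//B3LYP-D3(BJ)/def2-SVP in the gas phase that comes to 11.2 kcal/mol. The distance between the two zeros has its own number. Counted from the complex of the two partners the barrier in electronic energy at B3LYP-D3(BJ)/def2-SVP in the gas phase is 7.6 kcal/mol higher than counted from the separated molecules. Keep basis-set superposition in mind: with a double-zeta basis, partners that sit close use each other's basis functions, so the complex and the saddle point both come out a few kcal/mol too low relative to the separated molecules.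

Where does the step lead? The path ends in the ring. The step has a reaction energy of -51.5 kcal/mol in electronic energy between the minima at the two ends of the path at B3LYP-D3(BJ)/def2-SVP in the gas phase. The path has a reaction energy of -57.7 kcal/mol in electronic energy between the minima at the two ends of the path at ωB97M-V/def2-TZVP//B3LYP-D3(BJ)/def2-SVP in the gas phase.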